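What can be read off the drawings before any number is asked for? The diene `CC(=O)O[C:1]([CH:2]=[CH2:7])=[CH2:8]` has an ester oxygen on C1. From C1 one double bond reaches the methylene end C8, and a single bond leads to C2, whose double bond reaches the methylene end C7. The aldehyde `FC(F)[CH:4]=[O:9]` has a difluoromethyl group on its carbonyl carbon C4. In the other member the aldehyde is `Clc1ccccc1[CH:4]=[O:9]`, with a 2-chlorophenyl group on that same C4, and the diene stays as it is. The step as drawn for the difluoromethyl member is `CC(=O)O[C:1]([CH:2]=[CH2:7])=[CH2:8].FC(F)[CH:4]=[O:9]>>CC(=O)O[C:1]1=[CH:2][CH2:7][O:9][C@H:4](C(F)F)[CH2:8]1`: C8-C4 forms, C7-O9 forms, and a ring of six atoms results. The one change therefore sits directly on a reacting atom, at one end of a new bond.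

What should such a change do to the barrier? The forecaster reasoned that the diene would attack as the nucleophilic partner. The barrier should then hang mainly on how electrophilic the carbonyl would be. The difluoromethyl group was expected to pull electron density from C4 through the sigma framework, with no conjugation to lose. The 2-chlorophenyl group was expected to stabilise the free aldehyde by conjugation and to give part of that up as C4 pyramidalised. It concluded that the difluoromethyl member would have the lower barrier, and it guessed how large the gap would be.

Unless something else is named, an energy here is an electronic energy at ωB97M-V/def2-TZVP on geometries from B3LYP-D3(BJ)/def2-SVP in the gas phase and a barrier is counted from the separated molecules. Each member's transition state is the exo one; the endo paths are not compared here. As to the direction, the blind forecast that the difluoromethyl member would have the lower barrier holds: the barrier in electronic energy above the separated molecules at ωB97M-V/def2-TZVP//B3LYP-D3(BJ)/def2-SVP in the gas phase for the difluoromethyl member, 17.3 kcal/mol, is lower than that for the 2-chlorophenyl member, 22.9 kcal/mol. The blind forecast of 5.0 kcal/mol for the gap by which the difluoromethyl member would lie below the other, both barriers taken in electronic energy above the separated molecules at ωB97M-V/def2-TZVP//B3LYP-D3(BJ)/def2-SVP in the gas phase, came out 0.6 kcal/mol too small, which counts as a hit. Read from one member to the other, the barrier in electronic energy above the separated molecules at ωB97M-V/def2-TZVP//B3LYP-D3(BJ)/def2-SVP in the gas phase of the difluoromethyl member lies 5.6 kcal/mol below that of the 2-chlorophenyl member.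

A gap in energy leaves open what happens at each transition state. The changed group stands on C4. What length has the bond from that carbon to C8 reached? C8-C4 at the transition state of the 2-chlorophenyl member, 2.10 Å, is longer than that bond at the transition state of the difluoromethyl member, 2.05 Å. And the other new bond, the one closing onto O9? C7-O9 at the transition state of the difluoromethyl member, 2.09 Å, is longer than that bond at the transition state of the 2-chlorophenyl member, 1.98 Å.

Distances alone give the positions of the atoms, and a sceptic also wants to know where each saddle point stands on the path and how its charges are spread. By bond order is meant the Wiberg bond order in the IAO basis, by charge the IAO charge, at B3LYP-D3(BJ)/def2-SVP. Where on the path does each transition state stand? The transition state of the difluoromethyl member is early, while the transition state of the 2-chlorophenyl member is central. What about the charges on the reacting atoms? The two members are about the same in the charge on C8, the charge on C7, the charge on C4 and the charge on O9, all at the transition state.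

Where does the step end, once each ring has closed? The reaction energy in electronic energy between the separate, relaxed molecules of the two sides at ωB97M-V/def2-TZVP//B3LYP-D3(BJ)/def2-SVP in the gas phase for the difluoromethyl member, -35.8 kcal/mol, is lower than that for the 2-chlorophenyl member, -27.7 kcal/mol. A second check on the barriers themselves: the barrier in electronic energy above the separated molecules at B3LYP-D3(BJ)/def2-SVP in the gas phase for the 2-chlorophenyl member, 18.4 kcal/mol, is higher than that for the difluoromethyl member, 11.2 kcal/mol.

Does the C7-O9 distance at the transition state go along with the barrier here? In this pair the lower barrier in electronic energy above the separated molecules at ωB97M-V/def2-TZVP//B3LYP-D3(BJ)/def2-SVP in the gas phase goes with the longer C7-O9 distance at the transition state.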